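From `c1c(n(ncc1/[CH:3]=[CH:8]/C(O)=O)C)=O.[CH:9]1=[CH:4]C[CH:7]=[CH:5]1.C1CCC(CC1)NC(Nc1cc(C(F)(F)F)cc(C(F)(F)F)c1)=S>>[CH:5]1=[CH:9][C@H:4]2[C@H:3](c3cnn(c(=O)c3)C)[C@H:8]([C@@H:7]1C2)C(O)=O.c1(cc(NC(=S)NC2CCCCC2)cc(c1)C(F)(F)F)C(F)(F)F` the forecaster reasoned that the cyclopentadiene would add across the alkene of the substrate in a single step. The drawing shows a Diels-Alder reaction of an unsaturated carbonyl compound with a thiourea beside it. The forecaster had the structures, the changing bonds, the method and what was asked, and no number.

In the substrate the carboxylic acid sits on C8 and the ring on C3. C3-C4 and C8-C7 form, and in the product the methylene carbon of the cyclopentadiene bridges C4 and C7. The aryl cyclohexyl thiourea appears unchanged on both sides of the arrow.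

The forecaster argued that the acid and the electron-poor ring would both lower the acceptor orbital of the alkene. The forecaster reasoned that the aryl cyclohexyl thiourea would bind the acid carbonyl through its two nitrogen-hydrogen groups. Bound there, it should polarize the alkene and make C3 the more electrophilic end. The opposing pull of the ring on C8 should temper that polarization. The forecaster expected C3-C4 to be clearly the shorter bond at the saddle point and C8-C7 the longer one.

For the height of the barrier the forecaster reasoned from the cyclopentadiene with a simple acrylic acid. The forecaster assumed that the partners would begin held together. That hold should add to the height of the barrier. A second group on the alkene should raise the barrier slightly. Binding of the thiourea should lower it. The forecaster weighed these effects to reach one figure.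

OrbMol v2 (a neural network potential) gave both geometries and energies. The potential approximates ωB97M-V/def2-TZVPD. A small network taught on related steps at the potential's target DFT level corrected geometries and energies alike. Barriers are counted from the minimum at the start of the path, in gas-phase electronic energy; at the start of the path the molecules lie together as a single complex.

The calculated structure has a C3-C4 distance of 2.13 Å at the saddle point. The guess of 2.10 Å for C3-C4 is 0.03 Å shorter than the calculated value. The other new bond shows a C8-C7 separation of 2.27 Å at the saddle point. The guess of 2.42 Å for C8-C7 is 0.15 Å longer than the calculated value. C8-C7 at the transition state, 2.27 Å, is longer than C3-C4, 2.13 Å. The product has C3-C4 of length 1.57 Å at the path's end and a C8-C7 distance of 1.57 Å at the product end of the path.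

As drawn, C3-C8 turns into a single bond, C4-C9 and C5-C7 drop to single bonds, and C9-C5 becomes double. GFN2-xTB yielded the Wiberg bond orders. The two new bonds carry a bond order of 0.36 for C3-C4 at the transition state and a bond order of 0.27 for C8-C7. The alkene of the substrate has a bond order of 1.41 for C3-C8. Around the ring of the cyclopentadiene stand a bond order of 1.43 for C4-C9, a bond order of 1.41 for C9-C5 and a bond order of 1.46 for C5-C7.

For the energy of the whole step there is a reaction energy that comes to -22.0 kcal/mol, from one end of the path to the other, the products staying together as one complex. The climb comes out as a 16.1 kcal/mol barrier. The blind guess of 17.0 kcal/mol for the barrier lies 0.9 kcal/mol over the calculated value. The start is one located arrangement of the partners, in one conformer, which need not be the lowest. The drawing leaves out a hydrogen bond from a hydrogen on nitrogen of the aryl cyclohexyl thiourea to a carbonyl oxygen (two bonds from C8), present at the transition state and at the end. Not drawn is a hydrogen bond at all three points, from another hydrogen on nitrogen of the aryl cyclohexyl thiourea to a carbonyl oxygen (two bonds from C8). The carbonyl group on the alkene lies under the diene (endo), and the other approach is not told here.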